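On the alkene `CC(=O)O[C:9]1=[CH:2]CCC1`, C9 carries the oxygen of an acetoxy group and a ring methylene and has no hydrogen, while its double-bond partner C2 carries one hydrogen and a ring methylene. Three methylene groups link C2 back to C9, which gives a five-membered carbocycle that holds the double bond. The other molecule, `[CH2:8]=[O+:6][O-:5]`, has a methylene end, C8, doubly bonded to the central oxygen O6, which bears a formal positive charge; O6 is singly bonded to the terminal oxygen O5, which bears a formal negative charge. C8 carries two hydrogens and no other substituent. The two molecules meet in the reaction `[CH2:8]=[O+:6][O-:5].CC(=O)O[C:9]1=[CH:2]CCC1>>CC(=O)O[C@:9]12CCC[C@H:2]1[O:5][O:6][CH2:8]2`. As drawn, from left to right, this step is a 1,3-dipolar cycloaddition of a carbonyl oxide to an alkene. Two bonds form, C8-C9 and O5-C2. The methylene carbon C8 joins the acetoxy-bearing carbon C9, and the terminal oxygen O5 joins C2, the ring carbon that carries the hydrogen. C8-O6 drops to a single bond, and C9-C2 drops to a single bond. The oxygen-oxygen bond stays in place, as does the bond from C9 to the acetoxy oxygen, and nothing drawn in this step breaks. The formal charges on O5 and O6 are gone in the product, `CC(=O)O[C@:9]12CCC[C@H:2]1[O:5][O:6][CH2:8]2`, a neutral cyclic peroxide. A new five-membered ring runs through C9, C2, O5, O6 and C8 and shares one edge with the carbocycle, so the product is a fused bicycle. In the product, C9 is bonded to four heavy atoms: the acetoxy oxygen, C8, C2 and a ring methylene carbon. C2 still carries its hydrogen and is bonded to O5, C9 and a ring methylene carbon. C8 stands as a methylene group between O6 and C9. Both fusion atoms, C9 and C2, are drawn as stereocentres. The carbonyl and methyl parts of the acetoxy group stand unchanged on both sides of the reaction. At B3LYP-D3(BJ)/def2-SVP in the gas phase: electronic energies, counted from the complex of the two partners; a bond's progress is the share made of its change in Wiberg bond order between the path's two ends. This step's barrier is 2.6 kcal/mol and its reaction energy -61.2 kcal/mol. The saddle point has C8-C9 at 2.45 Å (bond order 0.21) and O5-C2 at 2.35 Å (bond order 0.20). At the saddle point the two forming bonds have come 19% of their way on the mean; its class, 97 steps computed alike, has a median of 21%, with eight of ten from 17% to 27%: this step lies inside that span. These steps split at their median reaction energy, -52.6 kcal/mol: the more downhill half has its saddle points at a median of 20%, the other half at 25%: in this class the bonds have come less far at the saddle points of the more downhill steps; this step is of the more downhill half. Its class beside two others computed alike, in the order of their median reaction energies; each gives that median and the median of how far the bonds have come at the saddle points: this step's class, 97 steps: -52.6 kcal/mol, 21%; a [3,3]-sigmatropic rearrangement of an allylic imidate to an amide (the Overman type), 127 steps: -20.0 kcal/mol, 45%; a Chugaev elimination, 110 steps: +5.0 kcal/mol, 46%. Eight of ten or more of the steps of this step's class keep within 6 points of its median; allow for as much on a next step of the class; less far the more downhill that next step is.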